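Which bonds have to be made and broken in this reaction: `Cl[C:5]#[N+:8][O-:4].O=C(C1CC1)[CH:6]=[CH2:9]>>O=C(C1CC1)[C@H:6]1[O:4][N:8]=[C:5](Cl)[CH2:9]1`?

As drawn, from left to right, this step is a 1,3-dipolar cycloaddition of a nitrile oxide to an alkene.

Two bonds have to be made, C5-C9 and O4-C6, and no bond has to break outright. Two other bonds change order as drawn: C9-C6 drops to a single bond, and C5-N8 is drawn triple on the left and double on the right.

Take the molecules one at a time. The nitrile oxide `[O-:4][N+:8]#[C:5]Cl` is an open chain: chlorine on C5, C5 joined to N8, N8 joined to O4. N8 carries a formal positive charge and O4 a formal negative charge. The two ends that take up new bonds are C5 and O4. The alkene `[CH2:9]=[CH:6]C(=O)C1CC1` has a methylene end, C9, double-bonded to C6. C6 carries one hydrogen and a carbonyl group, and the carbonyl carbon carries a cyclopropyl ring of three carbons. None of the bonds of the carbonyl group or the cyclopropyl ring changes in this step.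

C5 meets C9, the methylene end, and O4 meets C6, the carbon with the carbonyl group. At the saddle point the reacting atoms C5, N8, O4, C6 and C9 form a ring of five atoms, and the carbonyl group is s-cis to the reacting C9-C6 double bond.

The product `O=C(C1CC1)[C@@H:6]1[CH2:9][C:5](Cl)=[N:8][O:4]1` has a new ring of five atoms, closed by C5-C9 and O4-C6. C5 now bears the chlorine, a double bond to N8 and the new bond to C9. C6 bears O4, C9, one hydrogen and the carbonyl group, and it is a stereocentre as drawn. The formal charges on N8 and O4 are gone.

The geometries come from B3LYP-D3(BJ)/def2-SVP; the barriers, electronic energies in the gas phase, count from the complex of the two partners. The two molecules first bind to a complex that lies 7.0 kcal/mol below them at B3LYP-D3(BJ)/def2-SVP; from the separated molecules the saddle point stands at 0.3 kcal/mol: the barriers here count from the complex, where the climb starts. Keep basis-set superposition in mind: with a double-zeta basis, partners that sit close use each other's basis functions, so the complex and the saddle point both come out a few kcal/mol too low relative to the separated molecules. This step's barrier reads 7.3 kcal/mol at B3LYP-D3(BJ)/def2-SVP and 7.7 kcal/mol at B3LYP-D3(BJ)/def2-TZVP, a move by +0.4 kcal/mol. Its class, 1,474 steps computed alike, has a median of +0.7 kcal/mol for that change, with eight of ten from +0.1 kcal/mol to +1.2 kcal/mol: this step lies inside that span. The barrier at B3LYP-D3(BJ)/def2-SVP with the class's median added came within 0.6 kcal/mol of the barrier at B3LYP-D3(BJ)/def2-TZVP in eight of ten or more of these steps: allow for as much on a next step of the class. This step's own sum, 8.0 kcal/mol, misses its barrier at B3LYP-D3(BJ)/def2-TZVP by 0.3 kcal/mol: within the allowance; taken as it is, the barrier at B3LYP-D3(BJ)/def2-SVP misses that at B3LYP-D3(BJ)/def2-TZVP by 0.4 kcal/mol; this step is one of the 1,474 steps counted.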